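The bonds to make and break come straight off the drawing, `COc1ccc([CH:9]=[N+:7]=[N-:4])cc1.CS[CH:2]=[CH2:3]>>COc1ccc([C@H:9]2[N:7]=[N:4][CH2:3][C@H:2]2SC)cc1`: C9-C2 and N4-C3 form, C9-N7 drops to a single bond, and C2-C3 drops to a single bond. Nothing is broken outright, and every atom of both starting materials ends up in the product. On the left stands `COc1ccc([CH:9]=[N+:7]=[N-:4])cc1`, an aromatic ring with a methoxy group para to a carbon, C9, which carries one hydrogen and a chain of two nitrogens, N7 and N4. N7 is the middle atom of that chain, drawn with a formal plus charge, and N4 is the end atom, drawn with a formal minus charge. Its partner `[CH2:3]=[CH:2]SC` is a two-carbon alkene: C2 bears the methylthio group through sulfur, and C3 is a methylene end.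

Read as a bench chemist reads it, this is a ring closure between a three-atom unit, C9, N7 and N4, and a two-atom unit, C2 and C3. Which end goes where? Two orientations are possible, and the drawing takes one of them: C9 bonds to C2, the carbon bearing sulfur, and the end nitrogen N4 bonds to the methylene carbon C3.

The product `COc1ccc([C@H:9]2[N:7]=[N:4][CH2:3][C@H:2]2SC)cc1` is a ring of five atoms, in the order C9, N7, N4, C3, C2. C9 keeps the aromatic ring and one hydrogen, C2 keeps the methylthio group and one hydrogen, and C3 is now a ring methylene. N7 and N4 stand side by side in the ring, and both are drawn free of formal charge. C9 and C2 are neighbouring stereocentres as drawn. Both new bonds belong to the same step. At the saddle point the reacting atoms form a ring of five atoms.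

Each number in a solvent rests on single points at the gas-phase geometries, in electronic energy at B3LYP-D3(BJ)/def2-SVP, and is set against the gas phase; the barrier is counted from the complex of the two partners; up to 0.5 kcal/mol counts as about the same. The calculation finds a barrier of 19.0 kcal/mol in the gas phase. For acetonitrile, the conductor-like model raises the barrier by 0.1 kcal/mol; SMD leaves it unchanged to the tenth of a kcal/mol: both count as about the same as in the gas phase. For toluene, the conductor-like model leaves the barrier unchanged to the tenth of a kcal/mol; SMD leaves it unchanged to the tenth of a kcal/mol: both count as about the same as in the gas phase. Between the two solvents in the conductor-like model the barrier differs by 0.1 kcal/mol, which counts as about the same. Charges are IAO charges. The labelled atoms are C9, N7 and N4 of the three-atom unit and C2 and C3 of the alkene: at them C9-C2 and N4-C3 form, C9-N7 and C2-C3 each drop to a single bond, and N7-N4 is drawn double on both sides of the arrow. Signs aside, the labelled atoms bear 0.26 e less charge at the transition state than at the reactant end of the path. Of every 100 steps computed alike whose labelled atoms bear over 0.10 e less charge, signs aside, at the transition state, acetonitrile in the conductor-like model lowers the barrier in 31, leaves it about the same in 36 and raises it in 33: this step is one of the 36 with about the same barrier; in SMD acetonitrile leaves this step's barrier about the same.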